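How high is the barrier when this ruthenium hydride hands its hydrogen to the aldehyde on the pyridine ring? We put the step on the board and read it.

`c1cc2cc(-c3ccc([CH:1]=[O:6])cn3)ccc2[nH]1.[RuH2:5]<-1<-2(<-[C-]#[O+])<-[NH:4](CC[P]2(C(C)C)C(C)C)CC[P]1(C(C)C)C(C)C>>c1cc2cc(-c3ccc([CH2:1][O-:6])cn3)ccc2[nH]1.[RuH+:5]<-1<-2(<-[P](C(C)C)(C(C)C)CC[NH:4]2CC[P]1(C(C)C)C(C)C)<-[C-]#[O+]`

In the drawing an arrow marks a bond for which the ligand gives both electrons. In the starting complex Ru5 carries carbon monoxide and an amine pincer with two diisopropylphosphino arms. Besides H5, Ru5 holds another hydride, N4 carries H4, and the aldehyde carbon C1 carries O6 and hangs on a pyridine ring that is joined to an indole. A neural network potential named OrbMol v2 gave the structures and energies. The two molecules make up one complex at the start. The step is a hydride transfer from ruthenium to a carbonyl carbon, which gives an ion pair. As drawn, C1-H5 forms, and Ru5-H5 breaks. The step ends at an ion pair, in which O6 is held by H4 on N4.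

The forecaster had the drawing, the kind of step, the method and a note on the starting form, and no number. The forecaster judged H5 strongly activated, probably sitting opposite the other hydride, with that mutual pull weakening Ru5-H5, and it reasoned that the phosphino arms and the amine kept the metal electron-rich despite the carbon monoxide. It regarded the aldehyde as a good acceptor, reasoning that the electron-poor pyridine ring helped carry the negative charge building on O6. It expected H4 to stay on N4 and hydrogen-bond to O6 as the charge grew, in a concerted, outer-sphere approach. The forecaster reasoned that charge separation in the gas phase is normally expensive, but that tight contact between the alkoxide and the cationic metal fragment eased that cost. It judged that the carbon-hydrogen bond gained and the release of the opposing hydrides roughly offset the metal-hydride loss, leaving the step near thermoneutral and slightly uphill. With so even a balance, it expected a small barrier and a saddle point central to slightly early, with C1-H5 still long.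

Now we open the calculation. OrbMol v2 aims to copy ωB97M-V/def2-TZVPD, and a small network trained at that level on like steps corrected its electronic energies. Zero-point energy is left out of the electronic energies, and a hydrogen moves in this step. Barriers count from the starting form, in gas-phase electronic energy. We find a 5.0 kcal/mol barrier. The barrier starts from one conformer and arrangement of the partners, and a lower one may exist. The forecast of 7.0 kcal/mol for the barrier ended up 2.0 kcal/mol too high. The second minimum sits 1.1 kcal/mol above the first. The guess of 1.0 kcal/mol for the end minus the start came out 0.1 kcal/mol too low.

We follow the moving hydrogen first. C1-H5 is 1.64 Å at the top of the barrier. For C1-H5 at the transition state the forecast was 1.75 Å, 0.11 Å too long. Ru5-H5 stands at 1.77 Å at the top of the barrier. On Ru5-H5 in the transition state the forecaster gave 1.80 Å, which is 0.03 Å too long. The angle Ru5-H5-C1 measures 142° at the top of the barrier. Next we look at the amine end. At the top of the barrier O6···H4 measures 1.83 Å. At the top of the barrier N4-H4 is 1.03 Å. The angle N4-H4-O6 measures 154° at the top of the barrier. At the top of the barrier O6-C1 reads 1.25 Å. At the top of the barrier Ru5-N4 is 2.18 Å. The drawing leaves it out, but at the end H5 is still held by Ru5 as well. No bond lengths are given for the start and the end, as too few were checked. The other steps of the cycle were not computed.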